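Study notes, one change on a cycloaddition. Start from the drawing: `[CH2:8]=[NH+:5][CH2-:7].CC(=O)OC[C:2]1=[CH:3]CCC1>>CC(=O)OC[C@@:2]12CCC[C@@H:3]1[CH2:7][NH:5][CH2:8]2`. The three-atom partner `[CH2:8]=[NH+:5][CH2-:7]` has two carbon ends, C7 and C8, with N5 between them. The other partner, `CC(=O)OC[C:2]1=[CH:3]CCC1`, is a five-membered carbon ring whose double bond is C2-C3. C3 carries one hydrogen and C2 carries the acetoxymethyl group, with a methylene between the ring and the ester oxygen. The second member, `CCO[C:2]1=[CH:3]CCC1`, has an ethoxy group on C2 in that spot, its oxygen bound straight to the ring carbon. Nothing else differs. Both C8-C2 and C7-C3 form in the same step, while C2-C3 and N5-C8 each drop to a single bond. So the varied group sits directly on an atom that gains a bond, and next to the other alkene carbon, C3, which gains one too.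

From the structures the forecaster reasoned that the three-atom partner would act as the nucleophile, its filled orbital reaching into the empty orbital of the alkene. The acetoxymethyl group should act as a mild inductive acceptor at most, since its methylene would insulate it from the double bond. The forecaster argued that the ethoxy oxygen would push a lone pair into the double bond and raise that empty orbital. It expected that this conjugation would be lost as C2 pyramidalized. The forecaster concluded that the acetoxymethyl member would have the lower barrier, and that the gap would come from the electronic mismatch and the lost conjugation.

Unless something else is named, an energy here is an electronic energy at ωB97M-V/def2-TZVP on geometries from B3LYP-D3(BJ)/def2-SVP in the gas phase and a barrier is counted from the separated molecules. In the calculation, the blind forecast that the acetoxymethyl member would have the lower barrier holds: the barrier in electronic energy above the separated molecules at ωB97M-V/def2-TZVP//B3LYP-D3(BJ)/def2-SVP in the gas phase for the ethoxy member, 9.5 kcal/mol, is higher than that for the acetoxymethyl member, 0.5 kcal/mol. As for the size of the gap, the blind forecast of 2.5 kcal/mol for the gap by which the acetoxymethyl member would lie below the other, both barriers taken in electronic energy above the separated molecules at ωB97M-V/def2-TZVP//B3LYP-D3(BJ)/def2-SVP in the gas phase, came out 6.5 kcal/mol too small. Set side by side, the barrier in electronic energy above the separated molecules at ωB97M-V/def2-TZVP//B3LYP-D3(BJ)/def2-SVP in the gas phase of the ethoxy member lies 9.0 kcal/mol above that of the acetoxymethyl member.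

Now each transition state. By bond order is meant the Wiberg bond order in the IAO basis, by charge the IAO charge, at B3LYP-D3(BJ)/def2-SVP. The group stands on C2, so the bond to ask about is C8-C2, with its partner C7-C3. C7-C3 and C8-C2 are about equally far along at the transition state of the acetoxymethyl member, and at the transition state of the ethoxy member, C7-C3 and C8-C2 are about equally far along. How far have the two bonds come? The mean share of their change in bond order that the two forming bonds have made at the transition state of the acetoxymethyl member, 20%, is smaller than that at the transition state of the ethoxy member, 29%. How evenly do they change? The synchronicity at the transition state of the ethoxy member, 0.99, is larger than that at the transition state of the acetoxymethyl member, 0.93. On the place along the path, the transition state is early in both members.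

Where does the step end? The products are `CC(=O)OC[C@@:2]12CCC[C@@H:3]1[CH2:7][NH:5][CH2:8]2` and `CCO[C@@:2]12CCC[C@@H:3]1[CH2:7][NH:5][CH2:8]2`, each with a new five-membered ring of C2, C3, C7, N5 and C8 fused to the old one. At this end of the path, the reaction energy in electronic energy between the separate, relaxed molecules of the two sides at ωB97M-V/def2-TZVP//B3LYP-D3(BJ)/def2-SVP in the gas phase for the acetoxymethyl member, -75.3 kcal/mol, is lower than that for the ethoxy member, -70.2 kcal/mol. Back to the barriers for a moment: the barrier in electronic energy above the separated molecules at B3LYP-D3(BJ)/def2-SVP in the gas phase for the acetoxymethyl member, -2.9 kcal/mol, is lower than that for the ethoxy member, 6.9 kcal/mol.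

Now the charges, beginning with the two carbon ends of the three-atom partner. The two members are about the same in the charge on C8 and the charge on C7, all at the transition state. Next comes C2, the atom that carries the group: the charge on C2 at the transition state of the ethoxy member, 0.17 e, is more positive than that at the transition state of the acetoxymethyl member, -0.04 e. Its neighbour C3 remains. The charge on C3 at the transition state of the ethoxy member, -0.24 e, is more negative than that at the transition state of the acetoxymethyl member, -0.16 e.

Does the charge on C3 at the transition state go along with the barrier here?

In this pair the lower barrier in electronic energy above the separated molecules at ωB97M-V/def2-TZVP//B3LYP-D3(BJ)/def2-SVP in the gas phase goes with the less negative charge on C3 at the transition state.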